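What does it take to run this reaction between two small molecules, and how close does a forecast made from the drawings alone come?

Let us begin with what the forecaster had in front of it. It could see the two structures, the bonds that change, the level of calculation and the medium, and it could see no number from the calculation. The reaction as drawn is `C/[CH:9]=[CH:6]/O.C=[C:2](C)[C:4](C)=O>>C=[C:2](C)[C@@H:6](O)[C@H:9](C)[C:4](C)=O`. Partner A is `C=[C:2](C)[C:4](C)=O`, which bears C2 and C4, and partner B is `C/[CH:9]=[CH:6]/O`, which bears C6 and C9.

Read the drawings atom by atom. In partner A, C2 carries a methylene end and a methyl group, and a single bond joins it to C4, the carbonyl carbon, which carries a second methyl group. In partner B, C6 and C9 share a double bond; C6 carries the hydroxyl group and C9 carries a methyl group. Now look at the product. C4 sits on C9, C2 sits on C6, and C2 and C4 are no longer joined. So the C4-C2 bond breaks, C4-C9 and C2-C6 form, and C6-C9 drops to a single bond. The methylene end of C2 and the carbonyl group stay as drawn.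

The forecaster reasoned that the C4-C2 sigma bond would add across the double bond of partner B in one four-center event. It thought such rearrangements of strong single bonds would be costly. The forecaster expected the substituents to help only in part. C9 should attack C4 as a good nucleophile, and the hydroxyl group on C6 should lend some stabilization as C6 bonds to C2. Even with that help, the barrier should stand above those of ordinary pericyclic additions. At the transition state the forecaster pictured C4-C2 as stretched but still unbroken. The forming C2-C6 bond should still be long at that point. The forecaster reasoned that bond making and bond breaking would each have come a comparable way. It concluded that the transition state would sit centrally on the path.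

Now we turn to the calculation, and we take the height of the climb to begin with. Barriers are counted from the complex of the two partners; unless something else is named they are given in electronic energy, in the gas phase, at M06-2X/def2-TZVP//B3LYP-D3(BJ)/def2-SVP. Measured from the separated molecules, the calculation has a 55.4 kcal/mol barrier in electronic energy above the separated molecules at B3LYP-D3(BJ)/def2-SVP in the gas phase. From the complex, the climb comes to a 65.5 kcal/mol barrier in electronic energy above the complex of the two partners at M06-2X/def2-TZVP//B3LYP-D3(BJ)/def2-SVP in the gas phase. The blind forecast of 40.0 kcal/mol for the barrier in electronic energy above the complex of the two partners at M06-2X/def2-TZVP//B3LYP-D3(BJ)/def2-SVP in the gas phase was 25.5 kcal/mol too low.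

Next we can ask what the two partners pay to reach that geometry. The electronic distortion energy of partner A at B3LYP-D3(BJ)/def2-SVP in the gas phase, 50.6 kcal/mol, is larger than that of partner B, 20.0 kcal/mol. Their contact then brings an electronic interaction energy of -15.1 kcal/mol between the two distorted partners at the transition state at B3LYP-D3(BJ)/def2-SVP in the gas phase. The whole step comes out with a reaction energy of -15.7 kcal/mol in electronic energy between the minima at the two ends of the path at M06-2X/def2-TZVP//B3LYP-D3(BJ)/def2-SVP in the gas phase.

Which partner feeds which? The gap from the HOMO of partner B to the LUMO of partner A at B3LYP-D3(BJ)/def2-SVP, 4.3 eV, is smaller than the gap from the HOMO of partner A to the LUMO of partner B at B3LYP-D3(BJ)/def2-SVP, 8.0 eV. To follow the charge and the bonds we need our measures: the charges are IAO charges and the bond orders are of Wiberg's kind, in the IAO basis, at B3LYP-D3(BJ)/def2-SVP. Partner B has given up 0.31 e of charge at the transition state, and partner A has taken up 0.31 e of charge at the transition state.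

Now for the geometry of the saddle point itself. The path has a single stage, and the saddle point carries a single imaginary frequency of 809i cm-1. The new bond C4-C9 has a C4-C9 distance of 1.68 Å at the transition state, and the path ends with a C4-C9 distance of 1.53 Å at the product end of the path. The other new bond, C2-C6, has a C2-C6 distance of 2.17 Å at the transition state. The forecast of 2.15 Å for C2-C6 was 0.02 Å too short, which counts as a hit. The bond being broken, C4-C2, starts at a C4-C2 distance of 1.51 Å at the reactant end of the path and stands at a C4-C2 distance of 1.82 Å at the transition state. The forecast of 2.00 Å for C4-C2 was 0.18 Å too long.

Lengths are one measure of the change, and bond orders are another. The optimised structure has a C4-C9 bond order of 0.72, a C2-C6 bond order of 0.28 and a C4-C2 bond order of 0.61. The old double bond C6-C9 stands at a C6-C9 bond order of 1.11. How far has each bond come? C4-C9 has made 75% of its change in bond order, C2-C6 has made 28% of its change in bond order, and C4-C2 has made 39% of its change in bond order. In the motion across the saddle, C4-C2 makes up 44% of the stretching of the three forming and breaking bonds in the imaginary mode. The three forming and breaking bonds have made 47% of their change in bond order on average at the transition state, with a synchronicity of 0.71 at the transition state. The blind forecast that the transition state would be central holds: the transition state is central.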